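`Cl[CH2:6][C:4]([CH:8]=[N+:3]=[N-:2])=[O:1]>>[N:2]#[N:3].Cl[CH2:6][CH:8]=[C:4]=[O:1]`

`CCOC(=O)[CH2:6][C:4](=O)[CH:8]=[N+:3]=[N-:2]>>CCOC(=O)[CH2:6][CH:8]=[C:4]=O.[N:3]#[N:2]`

Taken from left to right as drawn, the one reaction is a Wolff rearrangement and so is the other.

One group separates the two structures: the chloro member has a chlorine atom on C6, and the ethoxycarbonyl member has an ethoxycarbonyl group there, joined to C6 through its own carbonyl carbon. On the left-hand side of each reaction stands a single molecule, a diazo ketone. Its chain runs from C6 to the carbonyl carbon C4 and on to C8, and C8 bears the diazo unit made up of N3 and N2. On the right-hand side stand two molecules: molecular nitrogen, made up of N3 and N2, and a ketene with C8 between C6 and C4. In both members C6-C8 forms, C6-C4 breaks and C8-N3 breaks. C4-C8 rises to a double bond, and N3-N2 rises to a triple bond. The changed group stands on C6 on both sides, so it sits directly on an atom whose bonds change. On the left-hand side C6 ties it to C4, which puts it next to that reacting atom, with C8 and the two nitrogens further off. On the right-hand side C6 ties it to C8, which puts it next to C8, with C4 further off.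

Either member's reaction energy is a difference between the separate, relaxed molecules of the two sides: right-hand side less left-hand side; the four reaction energies are electronic energies, computed at B3LYP-D3(BJ)/def2-SVP; the same structures, those optimised in the gas phase, are used in both media; which member has the lower, that is the more negative, reaction energy is said only for differences above 1.0 kcal/mol.

In the gas phase the chloro member shows a reaction energy of -22.8 kcal/mol, the ethoxycarbonyl member one of -21.1 kcal/mol: the chloro member is lower in reaction energy by 1.7 kcal/mol.

Taken in a conductor-like polarizable continuum model of acetonitrile, the reaction energy is -21.7 kcal/mol in the chloro member's case and -19.5 kcal/mol in the ethoxycarbonyl member's; the difference comes to 2.2 kcal/mol, and the lower value belongs to the chloro member.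

The difference, the ethoxycarbonyl member's reaction energy less the chloro member's, is what a formal exchange would cost or give: the ethoxycarbonyl member's reaction forwards together with the chloro member's backwards.

The chloro member's reaction energy shifts by +1.1 kcal/mol between the gas phase and the conductor-like model of acetonitrile; the ethoxycarbonyl member's shifts by +1.6 kcal/mol; the difference was +1.7 kcal/mol and becomes +2.2 kcal/mol: a change of 0.5 kcal/mol.

For 135 pairs from 108 reactions of the class, a pair's difference changes by a median of 0.6 kcal/mol, against 2.5 kcal/mol for a reaction energy alone, both as sizes; in eight pairs out of ten the change is 1.0 kcal/mol or less; for the 63 pairs that can be ranked in the gas phase, the ranking in the conductor-like model of acetonitrile is the same in 50, reversed in none and too close to call in 13; this pair was itself counted.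

Looking ahead to the next pair of this class, no correction is applied: the difference in the gas phase is taken over in the conductor-like model of acetonitrile, and eight times out of ten that misses by 1.0 kcal/mol or less; the ranking is kept in 50 of 63 ranked pairs; for a single reaction energy the median shift is 2.5 kcal/mol, two times the difference's 0.6 kcal/mol or more; what is measured is the change of medium, not the error of the continuum model.

For this pair the rule is off by 0.5 kcal/mol, a miss within the 1.0 kcal/mol that covers eight pairs in ten; the ranking is the same both times: the chloro member lies lower in the gas phase and in the conductor-like model of acetonitrile.

How often such an estimate holds was counted on some computed cases of the class; for further cases it may hold less often.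

With the geometries unchanged, a better level, ωB97M-V/def2-TZVP, gives gas-phase reaction energies of -34.3 kcal/mol for the chloro member and -32.8 kcal/mol for the ethoxycarbonyl member.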